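This case concerns a single rearrangement, and the groups on and next to its reacting atoms can be read directly from the drawing: `CO[C:7]([O:9][CH2:4][C:5](COC(C)=O)=[CH2:3])=[CH2:1]>>CO[C:7](=[O:9])[CH2:1][CH2:3][C:5](COC(C)=O)=[CH2:4]`. On the left, C7 carries a methoxy group and the oxygen O9, and a double bond joins it to the terminal methylene C1. O9 links C7 to the methylene C4, and C4 is attached to C5. C5 bears an acetoxymethyl group and a double bond to a second terminal methylene, C3. Neither the methoxy group nor the acetoxymethyl group has a labelled atom of its own, but each stands directly on a reacting carbon: the first on C7, the second on C5. Read along the chain, the reacting atoms run C1, C7, O9, C4, C5, C3, with a carbon-carbon double bond at each end.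

The drawing on the right shows what has to change. C1-C3 forms and joins the two terminal methylene ends. O9-C4 breaks, and this cuts the link through oxygen between the two halves of the molecule. C7-O9 rises to a double bond, while C1-C7 drops to a single bond. On the other side of the chain, C4-C5 rises to a double bond, while C5-C3 drops to a single bond. One bond thus forms and one breaks, and four others change order. In the product, C7 is the carbonyl carbon of a methyl ester, with O9 as its carbonyl oxygen. C1 and C3 are the two methylene links between C7 and C5. C5 still bears the acetoxymethyl group, and its double bond now runs to the terminal methylene C4. At the saddle point of the calculation, the reacting atoms form a ring of six atoms in a boat shape.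

Each number in a solvent rests on single points at the gas-phase geometries, in electronic energy at B3LYP-D3(BJ)/def2-SVP, and is set against the gas phase; the barrier is counted from the minimum at the reactant end of the path; up to 0.5 kcal/mol counts as about the same. The calculation gives this rearrangement a barrier of 21.3 kcal/mol in the gas phase. In acetonitrile the conductor-like model raises the barrier by 0.4 kcal/mol and SMD raises it by 0.3 kcal/mol: both count as about the same as in the gas phase. In toluene the conductor-like model raises the barrier by 0.2 kcal/mol and SMD lowers it by 0.2 kcal/mol: both count as about the same as in the gas phase. In the conductor-like model the barrier comes out about the same in acetonitrile and in toluene: 0.2 kcal/mol apart. By charge is meant the IAO charge. The labelled atoms are, as drawn, C1, C3, C4, C5, C7 and O9: at them C1-C3 forms, O9-C4 breaks, C7-O9 and C4-C5 rise to double bonds, and C1-C7 and C5-C3 drop to single bonds. Signs aside, the labelled atoms bear 0.12 e more charge at the transition state than at the reactant end of the path. In every 100 steps computed alike whose labelled atoms bear over 0.10 e more charge, signs aside, at the transition state, acetonitrile in the conductor-like model lowers the barrier in 73, raises it in 7 and leaves it about the same in 20: this step belongs to the 20 with about the same barrier; in SMD acetonitrile leaves this step's barrier about the same.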